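Which bonds change when the five-membered ring in `CC(C)c1cccc([C:2]2=[CH:10][C:6](=[O:1])[C:5](=[O:3])[O:8]2)c1>>CC(C)c1cccc([C:2]([CH:10]=[C:6]=[O:1])=[O:8])c1.[C-:5]#[O+:3]` gives up carbon monoxide, and how high is the barrier of this step?

Two bonds have to break, O8-C5 and C5-C6, and no bond forms between atoms that were apart. Both of them end at C5, the ring carbon that carries O3, so C5 and O3 depart as one unit, carbon monoxide. The ring as drawn has five atoms: O8, C2, C10, C6 and C5. C2 carries the aryl group, a benzene ring with an isopropyl group meta to the point of attachment; C10 carries one hydrogen; C6 and C5 are bonded to each other and carry the carbonyl oxygens O1 and O3; O8 links C5 to C2.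

Now count what each atom is left with once the two bonds are gone. O8 keeps only C2 as a partner, and O8-C2 rises to a double bond, which turns C2 into a ketone carbon bearing the aryl group. C2 cannot then keep its double bond to C10, and C10-C2 drops to a single bond. C6 has lost C5, and in turn C6-C10 rises to a double bond. C6-O1 is drawn double on both sides, so C6 ends up with double bonds to C10 and to O1, the ketene end of the open chain. C5-O3, drawn double in the ring, rises to the triple bond of free carbon monoxide. C10 keeps its hydrogen and C2 keeps the aryl group. The whole change is one step, with one saddle point between the closed ring and the two products. What remains is the height of the barrier on the way there.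

Energies are electronic, at B3LYP-D3(BJ)/def2-SVP; the barrier is counted from the minimum at the reactant end of the path; each number in a solvent rests on single points at the gas-phase geometries and is set against the gas phase; 0.5 kcal/mol or less counts as about the same. For this opening of the ring with loss of carbon monoxide, the calculation finds a barrier of 28.7 kcal/mol in the gas phase. For acetonitrile, the conductor-like model raises the barrier by 3.4 kcal/mol; SMD raises it by 4.6 kcal/mol. For toluene, the conductor-like model raises the barrier by 1.9 kcal/mol; SMD raises it by 3.0 kcal/mol. Of the two solvents in the conductor-like model, acetonitrile gives the higher barrier, by 1.5 kcal/mol. Charges are IAO charges. The labelled atoms are the ring atoms O8, C2, C10, C6 and C5 with the carbonyl oxygens O1 and O3; at them O8-C5 and C5-C6 break, O8-C2 and C6-C10 rise to double bonds, C10-C2 drops to a single bond, and C5-O3 rises to a triple bond. Signs aside, the labelled atoms bear about as much charge at the transition state as at the reactant end of the path. Take 100 steps computed alike whose labelled atoms bear about as much charge, signs aside, at the transition state: acetonitrile in the conductor-like model lowers the barrier in 46 of them, leaves it about the same in 36 and raises it in 18; this step is among the 18 with the higher barrier; in SMD acetonitrile raises this step's barrier.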